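What changes, bond by bond, in `O=[C:9]1[CH2:5][C@@:2](c2cccnc2)(C(F)(F)F)[O:7]1>>O=[C:9]=[O:7].FC(F)(F)[C:2](c1cccnc1)=[CH2:5]`, and what can I carry from it to a further step of this kind?

Let us begin at C2. It bears a trifluoromethyl group and a pyridine ring, joined through the ring carbon meta to the ring nitrogen, and its other two bonds go to O7 and C5. C2 is a stereocentre as drawn. Next to it, C5 is a methylene carbon with two hydrogens. C5 is bonded to C9, a carbonyl carbon whose doubly bonded oxygen carries no label. O7 is bonded to C9 as well, and that closes the ring. The reactant's lactone ring has four atoms.

As drawn, from left to right, this step is a loss of carbon dioxide from a beta-lactone ([2+2] cycloreversion to an alkene).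

One molecule stands on the left and two stand on the right. Two ring bonds break: C5-C9 and C2-O7. Each product receives one of the two remaining ring bonds, and each of those bonds joins atoms already bonded in the lactone. O7-C9 rises to a double bond, and C5-C2 rises to a double bond. The product holding C9 is carbon dioxide, where C9 has a double bond to each of its two oxygens, O7 and the former carbonyl oxygen. The other product is an alkene, and the stereocentre at C2 is gone. In that alkene, C5 is the methylene end, and C2 bears the trifluoromethyl group and the pyridine ring.

A reaction energy is the difference between the separate, relaxed molecules of the two sides; only the level of the energy changes: the geometries are those of B3LYP-D3(BJ)/def2-SVP; the comparison is of electronic energies in the gas phase.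

This step's reaction energy is -10.8 kcal/mol at B3LYP-D3(BJ)/def2-SVP and -9.6 kcal/mol at ωB97M-V/def2-TZVP; that is a shift of +1.2 kcal/mol.

Among the 172 steps counted for this class, the median shift is +1.2 kcal/mol and eight of ten fall between +0.3 kcal/mol and +1.7 kcal/mol; this step is among those counted and lies inside that span.

On a further step of the class, the reaction energy at ωB97M-V/def2-TZVP is estimated as the one at B3LYP-D3(BJ)/def2-SVP plus 1.2 kcal/mol, usually to within 0.9 kcal/mol, that span's farthest reach from its median; such a margin covers the move from one level to the other and says nothing of the error left at the second.

Worked on this step, -10.8 kcal/mol plus 1.2 kcal/mol makes -9.6 kcal/mol: the value at ωB97M-V/def2-TZVP, to the tenth.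

How often such an estimate holds was counted on some computed cases of the class; for further cases it may hold less often.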